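`C[c:8]1[n:7][cH:6][cH:5][n:10][n:3]1.C1CC1[CH:1]=[CH2:11]`

Look for C8-C11 and C5-C1, the two bonds that are new on the right of this reaction: `C[c:8]1[n:7][cH:6][cH:5][n:10][n:3]1.C1CC1[CH:1]=[CH2:11]>>C[C@@:8]12[N:7]=[CH:6][C@@H:5]([N:10]=[N:3]1)[C@@H:1](C1CC1)[CH2:11]2`. The step drawn here, read from left to right, is a Diels-Alder reaction of an azine with an alkene. On the left stand two molecules. One is a six-membered ring of three nitrogen and three carbon atoms, with a methyl group as its only substituent. The other is a terminal alkene carrying a cyclopropyl group. Walking round the azine from the carbon with the methyl group, C8, one meets N7, C6, C5, N10 and N3, and then C8 again. So N3 and N10 are neighbours, while N7 stands alone between C8 and C6. C6 and C5 each carry one hydrogen.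

The ring atoms that take up the alkene are C8 and C5, with two ring atoms between them on either way round the ring. C8 bears the methyl group and is bonded to two nitrogens, N7 and N3. C5 bears a hydrogen and has N10 and C6 as its ring neighbours. On the alkene, C11 is the methylene end with its two hydrogens, and C1 carries one hydrogen and the cyclopropyl group. The methyl group on C8 and the cyclopropyl group on C1 are the only carbon substituents at the reacting atoms; C5 and C11 bear hydrogens alone. C11 joins C8, and C1 joins C5. The three-membered ring of the cyclopropyl group is drawn intact on both sides.

Nothing breaks outright in this drawing; the other changes are changes of bond order. The alkene bond C11-C1 drops to a single bond. In the azine ring, C8-N3, N10-C5, C8-N7 and C6-C5 each drop to a single bond. N3-N10 rises to a double bond, and N7-C6 rises to a double bond. The product is a bicycle with C8 and C5 as its bridgeheads, linked by three bridges of two atoms each: N7 and C6, N3 and N10, C11 and C1. All three nitrogen atoms are still in it. C8 keeps its methyl group at one bridgehead, C5 keeps its hydrogen at the other, and the cyclopropyl group stands on C1, next to C5.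

At B3LYP-D3(BJ)/def2-SVP in the gas phase: electronic energies, counted from the complex of the two partners; a bond's progress is the share made of its change in Wiberg bond order between the path's two ends. The step has a barrier of 22.6 kcal/mol and a reaction energy of -8.0 kcal/mol. At the saddle point C8-C11 measures 2.07 Å (bond order 0.43) and C5-C1 measures 2.18 Å (bond order 0.37). At the saddle point the two forming bonds have come 43% of their way on the mean; its class, 210 steps computed alike, has a median of 42%, with eight of ten from 39% to 44%: this step lies at the upper edge of that span. These steps split at their median reaction energy, -7.0 kcal/mol: the more downhill half has its saddle points at a median of 41%, the other half at 43%: in this class the bonds have come less far at the saddle points of the more downhill steps; this step is of the more downhill half. Beside two other classes computed alike, from the most downhill on, each with its median reaction energy and the median of how far the bonds have come at its saddle points: 165 steps of the kind a Curtius rearrangement: -47.7 kcal/mol, 35%; 142 steps of the kind a loss of carbon dioxide from a beta-lactone ([2+2] cycloreversion to an alkene): -14.7 kcal/mol, 59%; this step's own class, 210 steps: -7.0 kcal/mol, 42%. For steps of this kind the more reliable ωB97M-V/def2-TZVP puts the reaction energy about 6 kcal/mol lower than B3LYP-D3(BJ)/def2-SVP does, which would make it about -14 kcal/mol for this step. At ωB97M-V/def2-TZVP the median reaction energy for this step's class would be about -13 kcal/mol in place of -7.0 kcal/mol. At ωB97M-V/def2-TZVP the median reaction energy for the Curtius rearrangement would be about -56 kcal/mol in place of -47.7 kcal/mol.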